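Let's start at the board with what you can read off the two partners as drawn. On the left you have `Clc1cccc([C:9]#[CH:6])c1`, an alkyne with its triple bond between C6 and C9. C6 carries one hydrogen and nothing else. C9 carries a benzene ring, and that ring holds a chlorine of its own, meta to C9. Next to it stands `C[B:2](Cl)[Cl:1]`. Here boron, B2, carries a methyl group and two chlorines, and one of those chlorines is labelled Cl1. Keep your eye on that atom.

Now read the whole change as drawn: `Clc1cccc([C:9]#[CH:6])c1.C[B:2](Cl)[Cl:1]>>C[B:2](Cl)/[C:9](c1cccc(Cl)c1)=[CH:6]\[Cl:1]`. As drawn, from left to right, this step is a haloboration of an alkyne, boron and the halogen adding to one side over four centres. Compare the two sides. On the right B2 is bonded to C9, Cl1 is bonded to C6, and the methyl group and the second chlorine are still on B2. The hydrogen is still on C6 and the ring is still on C9. Two bonds form, C9-B2 and C6-Cl1, and one breaks, B2-Cl1. The link between C6 and C9, triple on the left, is drawn double on the right. The drawing leaves two things open for you: where the transition state lies, and in what order these bonds change.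

Now you need two conventions for the path. For this case, unless something else is named, an energy here is an electronic energy at B3LYP-D3(BJ)/def2-SVP in the gas phase and a barrier is counted from the complex of the two partners. For the bonds, by bond order is meant the Wiberg bond order in the IAO basis.

Look at C9 and B2 now, and at B2-Cl1 next to them. At 25% of the stretch of the path in which the bonds change, the electronic energy at B3LYP-D3(BJ)/def2-SVP in the gas phase is 19.8 kcal/mol above the complex of the two partners, with C9-B2 at 2.04 Å (bond order 0.31), C6-Cl1 at 2.65 Å (0.03), B2-Cl1 at 1.85 Å (0.96).

Where does the transition state lie? The transition state is reached at 42% of the stretch of the path in which the bonds change. The climb to that saddle point is a barrier that comes to 23.6 kcal/mol above the complex of the two partners, in electronic energy at B3LYP-D3(BJ)/def2-SVP in the gas phase. Beside it stands a barrier that comes to 25.4 kcal/mol above the complex of the two partners, in electronic energy at ωB97M-V/def2-TZVP//B3LYP-D3(BJ)/def2-SVP in the gas phase.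

How far have the three bonds come there, by bond order? The three forming and breaking bonds have made 41% of their change in bond order at the transition state, on average: by that measure (under 40% early, over 60% late) it is central; where it lies on the way, in per cent of the stretch, is another measure. And which of the two new bonds has come further? C9-B2 is further along than C6-Cl1 at the transition state.

Do the bonds change together or one after the other? Along the path C9-B2 changes before C6-Cl1. For the two bonds at Cl1, along the path C6-Cl1 and B2-Cl1 change together.

Turn now to Cl1 and its two bonds, C6-Cl1 and B2-Cl1. At 50% of the stretch of the path in which the bonds change, the electronic energy at B3LYP-D3(BJ)/def2-SVP in the gas phase is 22.5 kcal/mol above the complex of the two partners, with C9-B2 at 1.67 Å (bond order 0.71), C6-Cl1 at 2.29 Å (0.45), B2-Cl1 at 2.03 Å (0.69). The path goes on beyond the point at 50% of that stretch: the energy there is still 31.5 kcal/mol above the minimum at the product end of the path. The calculation gives a -9.0 kcal/mol reaction energy between the minima at the two ends of the path, in electronic energy at B3LYP-D3(BJ)/def2-SVP in the gas phase.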